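Read the groups off the drawing before anything else: `C[CH:6]=[N+:1]=[N-:2].C[C:9]#[C:5]C1CCCC1>>C[C@H:6]1[N:1]=[N:2][C:9](C)=[C:5]1C1CCCC1`. What sits on C6? A methyl group and one hydrogen, and C6 is the carbon end of the chain C6, N1, N2. N1, in the middle of that chain, carries the formal plus charge, and N2, at its other end, the formal minus charge. Now the partner. What do you see around the triple bond? C9 bears a methyl group and C5 bears a cyclopentyl ring.

The step drawn here, read from left to right, is a 1,3-dipolar cycloaddition of a diazo compound to an alkyne.

Which bonds have to form? Two of them: C6-C5 forms and N2-C9 forms. You can also see from the drawing that C6-N1 drops to a single bond, while C5-C9, a triple bond on the left, stands as a double bond in the product. At the saddle point the reacting atoms C6, N1, N2, C9 and C5 form a ring of five atoms.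

Where was that saddle point found? It and the minima on both sides were optimised at B3LYP-D3(BJ)/def2-SVP, and each other level you meet today is a single point on those geometries. So what stays open? How high is the barrier at each level, what separates the two sides of the step, and how far does each barrier lie from the one at the level of the geometry?

The setting, unless another is named: electronic energy, B3LYP-D3(BJ)/def2-SVP, the gas phase, with a barrier measured from the separated molecules. Start with the level of the geometry itself: there the step has a 13.7 kcal/mol barrier in electronic energy above the separated molecules at B3LYP-D3(BJ)/def2-SVP in the gas phase. Now the single points, one at a time. The first keeps the basis set of the geometry's level, and the calculation reports a 21.9 kcal/mol barrier in electronic energy above the separated molecules at B3LYP/def2-SVP//B3LYP-D3(BJ)/def2-SVP in the gas phase. With a second basis set, the step shows a 20.4 kcal/mol barrier in electronic energy above the separated molecules at B3LYP/6-31G(d)//B3LYP-D3(BJ)/def2-SVP in the gas phase. Keeping that basis set and naming another functional, you arrive at a 15.6 kcal/mol barrier in electronic energy above the separated molecules at M06-2X/6-31G(d)//B3LYP-D3(BJ)/def2-SVP in the gas phase.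

Now the reaction energies. What lies between the two sides of the step? You start with a -54.6 kcal/mol reaction energy in electronic energy between the separate, relaxed molecules of the two sides at B3LYP-D3(BJ)/def2-SVP in the gas phase. Then comes a -45.6 kcal/mol reaction energy in electronic energy between the separate, relaxed molecules of the two sides at B3LYP/def2-SVP//B3LYP-D3(BJ)/def2-SVP in the gas phase. Next stands a -49.3 kcal/mol reaction energy in electronic energy between the separate, relaxed molecules of the two sides at B3LYP/6-31G(d)//B3LYP-D3(BJ)/def2-SVP in the gas phase. The fourth entry is a -59.9 kcal/mol reaction energy in electronic energy between the separate, relaxed molecules of the two sides at M06-2X/6-31G(d)//B3LYP-D3(BJ)/def2-SVP in the gas phase.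

How far does each barrier lie from the reference? Take the first single point again: with B3LYP-D3(BJ)/def2-SVP as the reference, B3LYP/def2-SVP//B3LYP-D3(BJ)/def2-SVP gives a barrier, counted from the separated molecules, that is 8.2 kcal/mol higher, in electronic energy in the gas phase. For the second single point, with B3LYP-D3(BJ)/def2-SVP as the reference, B3LYP/6-31G(d)//B3LYP-D3(BJ)/def2-SVP gives a barrier, counted from the separated molecules, that is 6.7 kcal/mol higher, in electronic energy in the gas phase. And for the third, with B3LYP-D3(BJ)/def2-SVP as the reference, M06-2X/6-31G(d)//B3LYP-D3(BJ)/def2-SVP gives a barrier, counted from the separated molecules, that is 1.9 kcal/mol higher, in electronic energy in the gas phase.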